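The reactant `O=[C:3]1[CH:8]=[C:9](Oc2ccccc2)[C@H:6]1F` is a cyclobutenone with a four-membered ring. C3 is the carbonyl carbon of that ring. C6 is joined to C3 and to C9, and it carries one hydrogen and one fluorine, which make it the single stereocentre of the molecule. C9 carries the phenoxy group through its oxygen atom, and C8 carries one hydrogen. C8 and C9 share the double bond of the ring.

Both paths change the same bonds. C3-C6 breaks and the ring opens. C3-C8 rises to a double bond in a ketene unit, C9-C6 rises to a double bond, and C8-C9 drops to a single bond. The two paths go by the name of the alkene that they make. The Z-alkene path ends at `O=[C:3]=[CH:8]/[C:9](=[CH:6]/F)Oc1ccccc1` and the E-alkene path ends at `O=[C:3]=[CH:8]/[C:9](=[CH:6]\F)Oc1ccccc1`. These two products have the same connections, and they differ in the arrangement of fluorine and hydrogen at C6 across the C9-C6 double bond.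

The forecaster pictured two conrotatory modes of one four-electron ring opening. The forecaster reasoned that the two modes would differ only in the way fluorine swings at C6: outward for the Z-alkene and inward for the E-alkene. An inward fluorine would push a filled lone-pair orbital into the developing pi system and should raise the barrier sharply. An outward fluorine would turn its lone pairs away. Its low-lying carbon-fluorine antibonding orbital could then accept density from the breaking bond and should lower the barrier, the forecaster argued, but this explanation is probably mistaken: an outward fluorine is usually held to help by donating a lone pair into the antibonding orbital of the breaking bond. The phenoxy group on C9 was thought to act on both paths alike. The ketene end should weaken the preference somewhat, and the forecaster still expected a clear gap between the two barriers. The forecaster expected that the Z-alkene path would have the lower barrier.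

Unless something else is named, an energy here is an electronic energy at ωB97M-V/def2-TZVP on geometries from B3LYP-D3(BJ)/def2-SVP in the gas phase, and a barrier is counted from the reactant at its lowest located minimum. On the ordering of the two barriers, the blind forecast that the Z-alkene path would have the lower barrier holds: the barrier in electronic energy above the reactant at its lowest located minimum at ωB97M-V/def2-TZVP//B3LYP-D3(BJ)/def2-SVP in the gas phase on the E-alkene path, 34.1 kcal/mol, is higher than that on the Z-alkene path, 24.8 kcal/mol. The blind forecast of 9.0 kcal/mol for the gap by which the Z-alkene path would lie below the other, both barriers taken in electronic energy above the reactant at its lowest located minimum at ωB97M-V/def2-TZVP//B3LYP-D3(BJ)/def2-SVP in the gas phase, came out 0.3 kcal/mol too small, which counts as a hit. The Z-alkene path is favoured over the E-alkene path, of the paths computed: the barrier in electronic energy above the reactant at its lowest located minimum at ωB97M-V/def2-TZVP//B3LYP-D3(BJ)/def2-SVP in the gas phase of the E-alkene path lies 9.3 kcal/mol above that of the Z-alkene path.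

The next question is what the two transition states share and where they part. Both carry out the same four bond changes at C3-C6, C3-C8, C9-C6 and C8-C9. Charges are IAO charges and bond orders are Wiberg bond orders in the IAO basis, at B3LYP-D3(BJ)/def2-SVP. Taken at the breaking bond and its two carbon atoms, the two paths are about the same in the C3-C6 distance, the charge on C3 and the charge on C6, all at the transition state. Their places along the reaction path are a separate question. The Z-alkene transition state is central, whereas the E-alkene transition state is late.

Beyond each saddle point lies a different alkene, and the two products have energies of their own. The reaction energy in electronic energy between the separate, relaxed molecules of the two sides at ωB97M-V/def2-TZVP//B3LYP-D3(BJ)/def2-SVP in the gas phase on the Z-alkene path, 4.5 kcal/mol, is higher than that on the E-alkene path, 2.4 kcal/mol. One further comparison comes from the method that supplied the geometries. The barrier in electronic energy above the reactant at its lowest located minimum at B3LYP-D3(BJ)/def2-SVP in the gas phase on the Z-alkene path, 22.6 kcal/mol, is lower than that on the E-alkene path, 31.9 kcal/mol.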